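`O=[C:6]=[CH:5]Br.C[Si](C)(C)CC[CH:3]=[O:2]`

Two new bonds have to be made, C5-C3 and C6-O2, and in the same step C5-C6 drops to a single bond while C3-O2 drops to a single bond. No bond between the labelled atoms is broken outright. The labelled reaction is `O=[C:6]=[CH:5]Br.C[Si](C)(C)CC[CH:3]=[O:2]>>C[Si](C)(C)CC[C@H:3]1[C@@H:5](Br)[C:6](=O)[O:2]1`.

One partner is bromoketene, `O=[C:6]=[CH:5]Br`. Its oxygen is doubly bonded to C6, and C6 is doubly bonded to C5, so C6 stands at the centre of two adjacent double bonds and carries no further group. C5 carries one hydrogen and one bromine atom.

The other partner is an aldehyde, `C[Si](C)(C)CC[CH:3]=[O:2]`. C3 is the formyl carbon, with one hydrogen on it, and O2 is the carbonyl oxygen. A methylene carbon stands next to C3, a second methylene carbon comes behind it in the chain, and this second one is bound to the silicon of a trimethylsilyl group. Two methylene groups thus separate the silicon from C3.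

The product, `C[Si](C)(C)CC[C@@H:3]1[O:2][C:6](=O)[C@@H:5]1Br`, is a cyclic ester with a four-membered ring. The ring runs from O2 to C6, on to C5, on to C3 and back to O2. C6 is now the carbonyl carbon of the ester, and its doubly bonded oxygen is the one that the ketene brought in. O2, the carbonyl oxygen of the aldehyde, is now the ring oxygen. The bromine atom stays on C5, beside that carbon's hydrogen. The chain ending in the trimethylsilyl group stays on C3, unchanged, beside that carbon's hydrogen. Bromine and chain therefore sit on neighbouring ring carbons. C3 and C5 are both stereocentres in the product, and the structure as drawn fixes one configuration at each.

As drawn, this reaction is a [2+2] cycloaddition of a ketene with a carbonyl compound to a beta-lactone; a card of that class is counted over 33 such reactions that we have computed ourselves, each with a path that joins its two ends; all of them pair a monosubstituted ketene with an aliphatic aldehyde, come from parent structures in which the group on the ketene's end carbon and the group on the methylene carbon beside the formyl group are varied, pair no halogen on the ketene's end carbon with a group bound through O, N, S or Se on that methylene carbon, and have 12 to 15 non-hydrogen atoms in all; the card was counted without this reaction, of which the same holds. A barrier counts from the separated molecules; all energies are electronic, at ωB97M-V/def2-TZVP//B3LYP-D3(BJ)/def2-SVP in the gas phase. The card's barriers have a median of 19.9 kcal/mol, which is the card's estimate for this reaction; eight of ten lie between 12.9 kcal/mol and 23.4 kcal/mol. The card's test on itself: each member is left out in turn and given the median of the others; the mean absolute error is 4.0 kcal/mol, and 30% of the estimates lie within two kcal/mol. This reaction's calculated barrier is 17.1 kcal/mol. Against the card's middle eight tenths this barrier lies inside the span. The estimate missed by 2.8 kcal/mol, too high; that is smaller than the card's mean error of 4.0 kcal/mol. At the saddle point, for C5-C3 the card's middle eight tenths run from 2.22 Å to 2.47 Å; the median of all, 2.37 Å, is the estimate; the calculated length, 2.33 Å, lies 0.04 Å from it; for C6-O2 the card's middle eight tenths run from 1.67 Å to 1.90 Å; the median of all, 1.75 Å, is the estimate; the calculated length, 1.76 Å, lies 0.01 Å from it. Of the two forming bonds, estimate and calculation have the same one as the longer: C5-C3. The saddle point is early, judged by how far the bond changes have come.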